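In `C[C:8](=[CH2:2])[CH-:1][N+:3](c1ccc(Cl)cc1)=[CH2:7]>>C[C:8]1=[CH:1][N:3](c2ccc(Cl)cc2)[CH2:7][CH2:2]1` the one bond to be made is C7-C2, and the two bonds to be given up as double bonds are N3-C7 and C8-C2. The step drawn here, read from left to right, is a 1,5-electrocyclisation of a C-vinyl azomethine ylide. The molecule on the left is a single open chain carrying two formal charges, a negative one on C1 and a positive one on N3. Its two termini are methylene carbons: C2, doubly bonded to C8, and C7, doubly bonded to N3. C8 carries a methyl group, N3 a para-chlorophenyl group, and C1 a single hydrogen. The new bond C7-C2 joins those two methylene carbons, and a ring closes through C7, C2, C8, C1 and N3. The molecule on the right is a neutral five-membered ring with N3 as its one heteroatom. N3-C7 drops to a single bond. C8-C2 drops to a single bond, and C1-C8 rises to a double bond. The charge pair of the left side has no counterpart on the right: N3 is an uncharged amine-type nitrogen, and C1 is an uncharged alkene carbon. C2 and C7 stand in the product as its two saturated ring carbons. For both reaction energies the reactant side's energy is taken off the product side's: a difference between the reactant and the product, each at its lowest located minimum; the class is one in which one molecule becomes another; the geometries, the harmonic frequencies and the energies all come from one level, B3LYP-D3(BJ)/def2-SVP in the gas phase. This step has an electronic reaction energy of -45.9 kcal/mol; with zero-point energy it stands at -43.9 kcal/mol: a correction of +2.0 kcal/mol. Every vibration keeps some energy even at absolute zero, its zero-point energy; no molecule is gained or lost here, so the correction reflects stiffer or softer vibrations, not more or fewer of them. Leaving the class aside and counting all 14,077 computed steps in which one molecule becomes another, none larger than 26 non-hydrogen atoms, the correction has a median of 0.0 kcal/mol, and four in five lie between -0.9 kcal/mol and +1.8 kcal/mol; for a step whose class is not counted, that gives: the electronic reaction energy as it stands, margin 1.8 kcal/mol. Among 124 counted steps of this class the median correction is +2.1 kcal/mol; +1.8 kcal/mol to +2.5 kcal/mol holds four in five; this step's own correction lies inside that range. The finer rule puts the reaction energy with zero-point energy of a further step of the class at its electronic reaction energy plus 2.1 kcal/mol, margin 0.4 kcal/mol, as far as that range reaches from the median; what the margin covers is the correction's spread, not the error of a reaction energy. On this step the coarser rule adds nothing: -45.9 kcal/mol against -43.9 kcal/mol computed, 2.0 kcal/mol apart, outside the coarser rule's margin of 1.8 kcal/mol. With the class known, -45.9 kcal/mol plus 2.1 kcal/mol comes to -43.8 kcal/mol, which leaves 0.1 kcal/mol to the computed -43.9 kcal/mol, inside the class's margin of 0.4 kcal/mol; on this step the class's rule is the closer of the two.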